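Bonds to make in `CCC[C:9]#[N+:4][S-:1].C[CH:7]=[CH2:8]>>CCC[C:9]1=[N:4][S:1][CH2:8][C@@H:7]1C`: C9-C7 and S1-C8. Two bonds form, and both belong to the new ring. C7-C8 drops to a single bond, and C9-N4 is drawn triple on the left and double on the right.

Now the left side, atom by atom. One partner is `CCC[C:9]#[N+:4][S-:1]`: its atoms are linked in the sequence C9, N4, S1, with C9 carrying the propyl group, N4 the formal plus charge and S1 the formal minus charge. The other partner is `C[CH:7]=[CH2:8]`: C7 carries the methyl group and one hydrogen, C8 is the methylene end, and a double bond joins the two.

On the right, `CCC[C:9]1=[N:4][S:1][CH2:8][C@@H:7]1C` shows what is joined to what. S1 stays on N4 and now also holds C8; C9 stays on N4 and now also holds C7; C7 stays on C8. Walking round gives C9, N4, S1, C8, C7 and back to C9. The ring in this product is five-membered. So the propyl and methyl groups are on neighbouring ring atoms, C9 and C7, and S1 is bonded to the methylene carbon.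

As drawn, from left to right, this step is a 1,3-dipolar cycloaddition of a nitrile sulfide to an alkene.

Conventions for these notes: energies are given in electronic energy at B3LYP-D3(BJ)/def2-SVP in the gas phase, unless something else is named, and a barrier is counted from the complex of the two partners. The charges are IAO charges and the bond orders are of Wiberg's kind, in the IAO basis.

Where does the transition state lie? The transition state comes at 37% of the stretch of the path in which the bonds change. How far have the bond changes come there? Judged by how far the bond changes have come, the transition state is early. The atom pairs to read at this point are C9 with C7 and S1 with C8: 37% into the stretch of the path in which the bonds change, the electronic energy at B3LYP-D3(BJ)/def2-SVP in the gas phase stands at 13.1 kcal/mol above the complex of the two partners; C9-C7 is 2.24 Å long (bond order 0.28), S1-C8 is 2.73 Å long (0.27).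

How high is the barrier? The calculation finds a barrier of 13.1 kcal/mol in electronic energy above the complex of the two partners at B3LYP-D3(BJ)/def2-SVP in the gas phase. Beside it stands a barrier of 16.2 kcal/mol in electronic energy above the complex of the two partners at ωB97M-V/def2-TZVP//B3LYP-D3(BJ)/def2-SVP in the gas phase. The path runs in one stage.

Where do C9-C7 and S1-C8 stand at the close of the stretch? 100% into the stretch of the path in which the bonds change, the electronic energy at B3LYP-D3(BJ)/def2-SVP in the gas phase stands at 25.8 kcal/mol below the complex of the two partners; C9-C7 is 1.56 Å long (bond order 0.95), S1-C8 is 2.11 Å long (0.89). At 100% of that stretch the path is not yet at its end: the energy there lies 10.3 kcal/mol above the minimum at the product end of the path. The step as a whole has a reaction energy of -36.1 kcal/mol in electronic energy between the minima at the two ends of the path at B3LYP-D3(BJ)/def2-SVP in the gas phase. This step's reaction energy is better taken from ωB97M-V/def2-TZVP, which on the same geometries gives -44.3 kcal/mol.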